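`C[CH:4]=[N+:5]=[N-:3].c1ccc([C:2](c2ccccc2)=[S:9])cc1`

We begin with the ring in which the bonds change: five atoms on the board, C4, N5, N3, C2 and S9. We write the reaction out in full as `C[CH:4]=[N+:5]=[N-:3].c1ccc([C:2](c2ccccc2)=[S:9])cc1>>C[C@H:4]1[N:5]=[N:3][C:2](c2ccccc2)(c2ccccc2)[S:9]1`. Partner A is `C[CH:4]=[N+:5]=[N-:3]`, which bears N3, C4 and N5, and partner B is `[S:9]=[C:2](c1ccccc1)c1ccccc1`, which bears C2 and S9. As drawn, from left to right, this step is a 1,3-dipolar cycloaddition of a diazo compound to a thiocarbonyl group. The other way round in which these two partners could join is not computed here, so this calculation says nothing on which way round is preferred.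

Let us read the drawing slowly. C4 carries a methyl group and one hydrogen, and it is joined to N5, the central nitrogen with the formal positive charge. N3 is the terminal nitrogen with the formal negative charge. C2 carries two phenyl rings and keeps both of them, and S9 is doubly bonded to it. Two bonds form, C4-S9 and N3-C2. C4-N5 drops to a single bond, and so does S9-C2. N5-N3 is drawn double on both sides of the arrow.

What do we want to ask of this? Does the ring close in a single passage, or does an intermediate lie on the path? How long are the new bonds at the saddle point, and how far have they come? Which partner gives electrons? What does it cost to bend each partner into shape?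

The path runs in one stage, through a saddle point with a single imaginary frequency of 322i cm-1. The optimised structure there has lengths of 2.38 Å for C4-S9 and 2.34 Å for N3-C2 at the transition state. The product structure has C4-S9 measuring 1.84 Å at the product end of the path and N3-C2 measuring 1.51 Å.

Now we turn from distances to bonding. Bond orders are Wiberg bond orders in the IAO basis and charges are IAO charges, at B3LYP-D3(BJ)/def2-SVP. The saddle point carries a bond order of 0.37 for C4-S9 at the transition state and a bond order of 0.26 for N3-C2. The bonds present in the partners stand at a bond order of 1.29 for C4-N5, a bond order of 1.45 for S9-C2 and a bond order of 2.28 for N5-N3. The two forming bonds have made 33% of their change in bond order on average, and this is an early transition state.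

Which way does the electron density move? Partner A has given up 0.20 e of charge at the transition state, and partner B has taken up 0.20 e of charge at the transition state. On the orbital side, the gap from the HOMO of partner A to the LUMO of partner B at B3LYP-D3(BJ)/def2-SVP, 3.1 eV, is smaller than the gap from the HOMO of partner B to the LUMO of partner A at B3LYP-D3(BJ)/def2-SVP, 4.6 eV.

Only now do we come to the energy. Energies are given in electronic energy at ωB97X-D/def2-TZVP//B3LYP-D3(BJ)/def2-SVP in the gas phase, unless something else is named, and a barrier is counted from the separated molecules. How high is the saddle point? The calculation gives a barrier in electronic energy above the separated molecules at ωB97X-D/def2-TZVP//B3LYP-D3(BJ)/def2-SVP in the gas phase that comes to 5.0 kcal/mol.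

What does the bending of each partner cost? The electronic distortion energy of partner B at B3LYP-D3(BJ)/def2-SVP in the gas phase, 3.3 kcal/mol, is smaller than that of partner A, 14.3 kcal/mol. Against that cost stands an electronic interaction energy of -18.6 kcal/mol between the two distorted partners at the transition state at B3LYP-D3(BJ)/def2-SVP in the gas phase.

Where does the step end? The computed step closes with a -29.1 kcal/mol reaction energy in electronic energy between the separate, relaxed molecules of the two sides at ωB97X-D/def2-TZVP//B3LYP-D3(BJ)/def2-SVP in the gas phase.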